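Here is today's case on the board: `N[C:4]1([OH:2])N[CH:7]1O.C[CH:8]=[CH2:3]>>C[CH:8]([CH3:3])[CH:7](O)N[C:4](N)=[O:2]`.

Start with the groups on the reacting atoms. The three-membered ring holds C4, C7 and one nitrogen. C4 carries an amino group and the hydroxyl group O2-H2, and its ring neighbour C7 carries a second hydroxyl group and one hydrogen. In the other molecule, propene, C8 bears the methyl group and C3 is the methylene end of the double bond.

Now compare the two sides, as you would at your desk. What has to change? C3-H2 forms and C7-C8 forms. O2-H2 breaks and C7-C4 breaks. C4-O2 rises to a double bond, and C8-C3 drops to a single bond. So H2 has gone from oxygen to the methylene end, the ring has opened, and C4 ends up as a carbonyl carbon with two nitrogens on it. In the calculation these reacting atoms form a ring of six atoms at the transition state.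

What would you guess from the drawing alone? The forecaster pictured an ene-type transfer, with the ring bond C7-C4 playing the part of the allylic pi bond. Opening the three-membered ring should make the barrier lower than for an ordinary ene reaction, and the new carbonyl group between two nitrogens should help in the same way. Against that, propene would be an unactivated partner, and taking the hydrogen off an oxygen should cost something. The forecaster judged that the barrier would lie clearly below that of a classical thermal ene step. On timing, the forecaster thought the hydroxyl hydrogen the most mobile participant. It reasoned that H2 would leave O2 toward C3 and that C8 would then become electron-poor and draw in C7. It expected C3-H2 to change before C7-C8. The transition state should sit roughly midway between the complex and the product. The path should run in two recognisable stages through that single transition state, first the hydrogen transfer with some ring loosening, then the carbon-carbon bond formation and the full ring opening.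

Now to the calculation, and a word on conventions. For everything that comes next, energies are given in electronic energy at B3LYP-D3(BJ)/def2-SVP in the gas phase, unless something else is named, and a barrier is counted from the complex of the two partners. Likewise, by bond order is meant the Wiberg bond order in the IAO basis, by charge the IAO charge.

What is there to look at on the way up? Keep your eye on H2, on the ring bond C7-C4 and on the gap between C7 and C8. At 25% of the stretch of the path in which the bonds change the electronic energy at B3LYP-D3(BJ)/def2-SVP in the gas phase is 35.3 kcal/mol above the complex of the two partners, with C3-H2 at 1.35 Å (bond order 0.42), C7-C8 at 2.49 Å (0.18), O2-H2 at 1.25 Å (0.44), C7-C4 at 1.71 Å (0.65).

Where is the top of the pass? The transition state lies at 29% of the stretch of the path in which the bonds change. How high is it? The climb comes out as a barrier in electronic energy above the complex of the two partners at B3LYP-D3(BJ)/def2-SVP in the gas phase that comes to 36.6 kcal/mol. Beside it stands a barrier in electronic energy above the complex of the two partners at ωB97M-V/def2-TZVP//B3LYP-D3(BJ)/def2-SVP in the gas phase that comes to 45.1 kcal/mol. On the height of the pass: the blind forecast of 28.0 kcal/mol for the barrier in electronic energy above the complex of the two partners at B3LYP-D3(BJ)/def2-SVP in the gas phase came out 8.6 kcal/mol too low.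

What does the structure at the top look like? At the transition state, C7-C8 is less advanced than C3-H2, and at the transition state, O2-H2 is further along than C7-C4. The blind forecast that the transition state would be central holds: judged by how far the bond changes have come, the transition state is central.

Now the question you have been waiting for: do the bonds change together or one after the other? O2-H2 is half changed at 26% of the stretch of the path in which the bonds change, and C3-H2 is half changed at 27% of that stretch. C7-C4 is half changed at 34% of that stretch, and C7-C8 is half changed at 43% of that stretch. Turning to the shape of the path, the blind forecast that the path would run in two stages does not hold: along the path the bonds change in one stage. And the sequence? The forecast that C3-H2 would change before C7-C8 along the path has the numbers leaning in its favour: they put C3-H2 ahead, though not by enough on every measure for a firm call.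

Go over to the far side of the pass, and look again at the gap between C7 and C8 and at what remains of C7-C4. At 74% of the stretch of the path in which the bonds change the electronic energy at B3LYP-D3(BJ)/def2-SVP in the gas phase is 3.3 kcal/mol above the complex of the two partners, with C3-H2 at 1.09 Å (bond order 0.90), C7-C8 at 2.14 Å (0.76), O2-H2 at 1.85 Å (0.04), C7-C4 at 2.11 Å (0.07). At 74% of that stretch the path is not yet at its end: the energy there lies 69.9 kcal/mol above the minimum at the product end of the path. The calculation gives a reaction energy of -66.6 kcal/mol in electronic energy between the minima at the two ends of the path at B3LYP-D3(BJ)/def2-SVP in the gas phase.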